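Student: How close can somebody get to the barrier and the transition state of this step with only the drawing to go on?

Tutor: Begin with what the forecaster could see, and what it could not. It saw the structures, the bonds that change, the level and the medium. It saw no energy, no length and no bond order from the calculation. The step is this: `C[S:8][O:9][C@H:3](C)[C:6]#[C:5]c1ccc(C(F)(F)F)cc1>>C[S@@:8](=[O:9])[C:5](c1ccc(C(F)(F)F)cc1)=[C:6]=[CH:3]C`.

The step drawn here, read from left to right, is a [2,3]-sigmatropic rearrangement of a propargylic sulfenate to an allenyl sulfoxide.

Read the left side from sulfur. S8 carries a methyl group and a single bond to O9. O9 is bonded to C3, and C3 carries a methyl group and a hydrogen. C3 is attached to C6, C6 and C5 share a triple bond, and C5 carries a benzene ring that bears a trifluoromethyl group. On the right side, C5-S8 is a new bond and C3-O9 is lost. S8 keeps its methyl group and keeps O9, now drawn with a double bond. C3, C6 and C5 now stand in a chain of two double bonds. C3 is drawn with a defined configuration on the left, and on the right S8 is. At the transition state the reacting atoms form a ring of five atoms: S8, O9, C3, C6 and C5.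

Now the forecaster's reasoning. The forecaster reasoned that a weak single bond between sulfur and oxygen would become a strong double bond, and that this large driving force should place the transition state early. The forecaster reasoned that the methyl group on C3 should loosen the carbon-oxygen bond, that the ring on C5 should take up negative charge as sulfur approaches, and that both effects should lower the barrier. The forecaster expected the carbon-oxygen bond to be only partly stretched at the transition state. The forecaster expected the forming carbon-sulfur bond to be still long, since sulfur is a large and soft atom.

Now to the calculation, starting with the bond that breaks. The calculation starts from C3-O9 measuring 1.44 Å at the reactant end of the path and arrives at C3-O9 measuring 1.90 Å at the transition state. The forecast of 2.00 Å for C3-O9 was 0.10 Å too long, which counts as a hit.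

Next comes the new bond. The optimised structures have C5-S8 measuring 1.87 Å at the product end of the path, against C5-S8 measuring 2.33 Å at the transition state. The forecast of 2.45 Å for C5-S8 was 0.12 Å too long, which counts as a hit.

The saddle point carries a single imaginary frequency of 266i cm-1. Of the stretching of the two forming and breaking bonds in the imaginary mode, C3-O9 makes up 68%.

How far has each bond come at that point? For what follows, by bond order is meant the Wiberg bond order in the IAO basis, by charge the IAO charge, at B3LYP-D3(BJ)/def2-SVP. The saddle point shows a C5-S8 bond order of 0.37 at the transition state and a C3-O9 bond order of 0.45. Around the ring stand a C6-C3 bond order of 1.38, an O9-S8 bond order of 1.12 and a C5-C6 bond order of 2.25. The sulfur atom carries a charge of 0.32 e on S8 at the reactant end of the path, then a charge of 0.67 e on S8 at the transition state. The oxygen atom carries a charge of -0.50 e on O9 at the reactant end of the path, then a charge of -0.66 e on O9 at the transition state. C5-S8 stands at 48% of its change in bond order, and C3-O9 stands at 52% of its change in bond order. On average the two forming and breaking bonds stand at 50% of their change in bond order. C3-O9 and C5-S8 are about equally far along at the transition state. Along the path the bonds change in one stage. The blind forecast that the transition state would be early does not hold: this is a central transition state.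

Energies come last. The level is ωB97M-V/def2-TZVP//B3LYP-D3(BJ)/def2-SVP in the gas phase, the energies are given in free energy (harmonic, 1 atm) and a barrier is counted from the minimum at the reactant end of the path, unless something else is named. The step as a whole comes with a reaction energy of -1.3 kcal/mol at ωB97M-V/def2-TZVP//B3LYP-D3(BJ)/def2-SVP in the gas phase, in free energy (harmonic, 1 atm), between the minima at the two ends of the path. At this level, the driving force is smaller than the forecaster expected.

Does a surrounding medium move the barrier? Going from the gas phase to the SMD (solvation model based on density) continuum model of acetonitrile at B3LYP-D3(BJ)/def2-SVP, in electronic energy, moves the barrier, counted from the reactant at its lowest located minimum, by 0.1 kcal/mol: the two values count as about the same. Going from the gas phase to the SMD (solvation model based on density) continuum model of toluene at B3LYP-D3(BJ)/def2-SVP, in electronic energy, moves the barrier, counted from the reactant at its lowest located minimum, by 0.2 kcal/mol: the two values count as about the same.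

Now the height of the barrier itself, method by method. With the saddle point and the minima on both sides kept as optimised at B3LYP-D3(BJ)/def2-SVP, the barrier in free energy (harmonic, 1 atm) above the minimum at the reactant end of the path in the gas phase comes to 19.9 kcal/mol at B3LYP-D3(BJ)/def2-SVP, 18.5 kcal/mol at B3LYP-D3(BJ)/6-31G(d), 27.1 kcal/mol at M06-2X/6-31G(d), 15.6 kcal/mol at PBE0-D3(BJ)/def2-TZVP and 21.3 kcal/mol at ωB97M-V/def2-TZVP. The blind forecast of 19.0 kcal/mol for the barrier in free energy (harmonic, 1 atm) above the minimum at the reactant end of the path at ωB97M-V/def2-TZVP//B3LYP-D3(BJ)/def2-SVP in the gas phase was 2.3 kcal/mol too low.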